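Start with what hangs on the reacting atoms in the drawing: `[CH:7]#[N+:3][S-:1].COC(=O)[C:5]#[C:9]C(C)(C)C>>COC(=O)[c:5]1[cH:7][n:3][s:1][c:9]1C(C)(C)C`. As drawn, from left to right, this step is a 1,3-dipolar cycloaddition of a nitrile sulfide to an alkyne. One reactant, `[CH:7]#[N+:3][S-:1]`, is a nitrile sulfide with nothing but a hydrogen on its carbon: a chain of three atoms, with that hydrogen on C7, a triple bond from C7 to N3, a formal plus charge on N3 and a formal minus charge on S1. The other reactant, `COC(=O)[C:5]#[C:9]C(C)(C)C`, is an alkyne with a different group at each end: C5 carries a methyl ester group, joined through its carbonyl carbon, and C9 carries a tert-butyl group. The product, `COC(=O)[c:5]1[cH:7][n:3][s:1][c:9]1C(C)(C)C`, is an isothiazole, a five-membered ring with sulfur and nitrogen side by side and no formal charges. Two bonds form. C7-C5 is the new bond that joins the hydrogen-bearing carbon to the carbon with the ester, and S1-C9 is the new bond that joins sulfur to the carbon with the tert-butyl group. The carbon-nitrogen triple bond of the nitrile sulfide and the carbon-carbon triple bond of the alkyne are both gone from the product, where each of those two atom pairs remains joined by a ring bond. The geometries come from B3LYP-D3(BJ)/def2-SVP and stay the same at both levels; each reaction energy is taken between the separate, relaxed molecules of the two sides; the comparison is of electronic energies in the gas phase. The reaction energy of this step is -77.7 kcal/mol at B3LYP/def2-SVP, -88.0 kcal/mol at B3LYP-D3(BJ)/def2-SVP; the shift is -10.3 kcal/mol. In this class, with 396 steps counted, the median shift is -8.8 kcal/mol and eight of ten fall between -10.6 kcal/mol and -7.0 kcal/mol; this step, one of those counted, lies inside that span. For a further step of this class, its reaction energy at B3LYP/def2-SVP less 8.8 kcal/mol stands for the one at B3LYP-D3(BJ)/def2-SVP, give or take 1.8 kcal/mol, that span's farthest reach from its median; the margin tells how well the one level can stand in for the other in this class, not how accurate either is. For this step the rule yields -77.7 kcal/mol less 8.8 kcal/mol, that is -86.5 kcal/mol, where B3LYP-D3(BJ)/def2-SVP gives -88.0 kcal/mol; the two values lie 1.5 kcal/mol apart, inside the margin.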